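Looking at `O=[C:6]1N[CH:2]2N[C:8]1(O)[CH2:5][CH2:1]2`, the forecaster thought at once of a cycloreversion, and it pictured the two-carbon bridge leaving as ethylene. Let us draw that on the board so that we all have the same atoms in view. C1 and C5 are the two methylene carbons of the bridge. C1 is attached to C2, the carbon that sits between the two nitrogen atoms. C5 is attached to C8, the carbon that bears the hydroxyl group and one nitrogen, and C8 in turn is joined to the carbonyl carbon C6. On the product side we have `[CH2:5]=[CH2:1]` and the five-membered ring `[O-][c:6]1[nH+][cH:2][nH][c:8]1O`, drawn with an oxide on C6 and a protonated nitrogen. So two sigma bonds are at stake: C2-C1 breaks, and C8-C5 breaks.

Now the forecaster's reasoning on the geometry. The forecaster reasoned that positive character at C2 would be spread over two nitrogen lone pairs. It thought that C8, with one nitrogen and a hydroxyl group, would be somewhat less well served. From that it expected the bond at the aminal carbon to be considerably more stretched at the saddle point than the bond at C8. The forecaster argued that neither bond should be completely severed, since a path through localized charge on a plain methylene would cost too much.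

On the barrier, the forecaster reasoned that two strong sigma bonds would have to be weakened before the new pi systems could pay anything back. It thought that the lone pairs and the cyclic six-electron system of the ring would ease that cost. It also thought that ethylene as a poor partner and a charge-separated product in the gas phase would keep the barrier up. On the position, the forecaster judged that both bonds would be past the midpoint of breaking while the ring and the ethylene would still be unfinished, so it expected a central transition state.

Let us turn to what the calculation gives, geometry to begin with. We start from C2-C1 at 1.56 Å at the reactant end of the path and C8-C5 at 1.56 Å. As for the course of the reaction, the path runs in one stage. The saddle point carries a single imaginary frequency of 356i cm-1, and it shows lengths of 2.26 Å for C2-C1 and 2.43 Å for C8-C5 at the transition state. Within that mode, C2-C1 makes up 67% of the stretching of the two breaking bonds in the imaginary mode.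

Before we talk about how much bonding is left, a word on terms: by bond order is meant the Wiberg bond order in the IAO basis, by charge the IAO charge, at B3LYP-D3(BJ)/def2-SVP. The calculation gives a bond order of 0.34 for C2-C1 at the transition state and a bond order of 0.24 for C8-C5. The bridge itself shows a bond order of 1.62 for C5-C1, and inside the ring we find a bond order of 1.10 for C8-C6. Over the pair of sigma bonds, on average the two breaking bonds stand at 72% of their change in bond order. The calculation also gives a synchronicity of 0.93 at the transition state.

What about charge on the two ring carbons that are being let go? At C2 we go from a charge of 0.10 e on C2 at the reactant end of the path to a charge of 0.01 e on C2 at the transition state. At C8 the calculation gives a charge of 0.27 e on C8 at the reactant end of the path and a charge of 0.21 e on C8 at the transition state.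

Now the energies, and the convention for them: unless something else is named, an energy here is an electronic energy at M06-2X/def2-TZVP on geometries from B3LYP-D3(BJ)/def2-SVP in the gas phase, and a barrier is counted from the minimum at the reactant end of the path. The calculation gives a barrier of 50.3 kcal/mol in electronic energy above the minimum at the reactant end of the path at M06-2X/def2-TZVP//B3LYP-D3(BJ)/def2-SVP in the gas phase. For the whole step it gives a reaction energy of 41.0 kcal/mol in electronic energy between the minima at the two ends of the path at M06-2X/def2-TZVP//B3LYP-D3(BJ)/def2-SVP in the gas phase.

With all that on the board we go through the forecast item by item. On the bond at the aminal carbon: the blind forecast of 2.45 Å for C2-C1 at the transition state came out 0.19 Å too long. On the bond at the hydroxyl-bearing carbon: the forecast of 2.15 Å for C8-C5 came out 0.28 Å too short. On the height of the saddle point: the blind forecast of 36.0 kcal/mol for the barrier in electronic energy above the minimum at the reactant end of the path at M06-2X/def2-TZVP//B3LYP-D3(BJ)/def2-SVP in the gas phase came out 14.3 kcal/mol too low. On the place of the saddle point along the path: the blind forecast that the transition state would be central does not hold: this is a late transition state.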